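`C1CC1[N+:2](=[CH2:8])[O-:9].C[C:4]#[C:3]c1cccnc1`

You asked: how can one saddle point carry several barriers, and which of them do I quote?

Look at the ring of five atoms in which the bonds change, C8, N2, O9, C4 and C3, in the reaction as drawn: `C1CC1[N+:2](=[CH2:8])[O-:9].C[C:4]#[C:3]c1cccnc1>>C[C:4]1=[C:3](c2cccnc2)[CH2:8][N:2](C2CC2)[O:9]1`. As drawn, from left to right, this step is a 1,3-dipolar cycloaddition of a nitrone to an alkyne. In `[CH2:8]=[N+:2]([O-:9])C1CC1`, N2 carries the cyclopropyl group and is bonded to both C8 and O9. In `C[C:4]#[C:3]c1cccnc1`, C3 carries the pyridine ring and C4 the methyl group. Two bonds form in the same step, C8-C3 and O9-C4, and they close the ring of `C[C:4]1=[C:3](c2cccnc2)[CH2:8][N:2](C2CC2)[O:9]1`. C8-N2 drops to a single bond, and C3-C4 drops from a triple to a double bond.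

Your question has several parts. How high does the saddle point lie above the two separated molecules? How far does that number move as the kind of energy changes? And how far does it move when the method changes on the same geometries?

A number needs its setting before it means anything. The setting, unless another is named: electronic energy, ωB97M-V/def2-TZVP//B3LYP-D3(BJ)/def2-SVP, the gas phase, with a barrier measured from the separated molecules.

The bare electronic energy comes first, and the calculation finds a barrier of 14.1 kcal/mol in electronic energy above the separated molecules at ωB97M-V/def2-TZVP//B3LYP-D3(BJ)/def2-SVP in the gas phase. Bring in zero-point energy, and the saddle point shows a barrier of 15.1 kcal/mol in electronic energy with zero-point energy above the separated molecules at ωB97M-V/def2-TZVP//B3LYP-D3(BJ)/def2-SVP in the gas phase. Enthalpy is the next kind, with a barrier of 14.7 kcal/mol in enthalpy above the separated molecules at ωB97M-V/def2-TZVP//B3LYP-D3(BJ)/def2-SVP in the gas phase. Free energy comes after that, and the harmonic treatment yields a barrier of 27.3 kcal/mol in free energy (harmonic, 1 atm) above the separated molecules at ωB97M-V/def2-TZVP//B3LYP-D3(BJ)/def2-SVP in the gas phase.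

Now the soft vibrations. In the treatment of low modes after Grimme, each vibration's entropy lies between that of a harmonic oscillator and that of a free rotor, the softer the vibration the closer to the rotor, while zero-point energy and enthalpy stay harmonic. With that treatment in place, the calculation reports a barrier of 28.4 kcal/mol in free energy (low modes after Grimme, 1 atm) above the separated molecules at ωB97M-V/def2-TZVP//B3LYP-D3(BJ)/def2-SVP in the gas phase.

The standard state is the last choice of this kind. Harmonic free energy then shows a barrier of 25.4 kcal/mol in free energy (harmonic, 1 M) above the separated molecules at ωB97M-V/def2-TZVP//B3LYP-D3(BJ)/def2-SVP in the gas phase. The treatment after Grimme shows a barrier of 26.5 kcal/mol in free energy (low modes after Grimme, 1 M) above the separated molecules at ωB97M-V/def2-TZVP//B3LYP-D3(BJ)/def2-SVP in the gas phase.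

Next, keep the geometries and change the method. With the saddle point and the minima on both sides kept as optimised at B3LYP-D3(BJ)/def2-SVP, the barrier in electronic energy above the separated molecules in the gas phase comes to 10.0 kcal/mol at B3LYP-D3(BJ)/def2-SVP, 14.1 kcal/mol at B3LYP-D3(BJ)/def2-TZVP, 12.1 kcal/mol at M06-2X/6-31G(d), 14.6 kcal/mol at ωB97X-D/6-311+G(d,p) and 14.1 kcal/mol at ωB97M-V/def2-TZVP.

What does each change amount to, counted from the level of the geometry itself? First, in electronic energy in the gas phase, the change from B3LYP-D3(BJ)/def2-SVP to B3LYP-D3(BJ)/def2-TZVP//B3LYP-D3(BJ)/def2-SVP raises the barrier, counted from the separated molecules, by 4.1 kcal/mol. Next, in electronic energy in the gas phase, the change from B3LYP-D3(BJ)/def2-SVP to M06-2X/6-31G(d)//B3LYP-D3(BJ)/def2-SVP raises the barrier, counted from the separated molecules, by 2.1 kcal/mol. Then, in electronic energy in the gas phase, the change from B3LYP-D3(BJ)/def2-SVP to ωB97X-D/6-311+G(d,p)//B3LYP-D3(BJ)/def2-SVP raises the barrier, counted from the separated molecules, by 4.6 kcal/mol.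

Where does the step lead? The path shows a reaction energy of -37.7 kcal/mol in electronic energy between the minima at the two ends of the path at B3LYP-D3(BJ)/def2-SVP in the gas phase. It ends on a reaction energy of -41.1 kcal/mol in electronic energy between the minima at the two ends of the path at ωB97M-V/def2-TZVP//B3LYP-D3(BJ)/def2-SVP in the gas phase.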